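`Fc1ccccc1-c1cc[c:3]([N:5]=[N+:4]=[N-:8])[n:1]c1`

One bond has to be made and none has to be broken as drawn: N1-N8 forms, between the ring nitrogen of a pyridine and the terminal nitrogen of an azido group on the same molecule. C3-N5 gains double-bond character in the same step. N4-N8, drawn as a double bond in the starting azide, ends up as a link inside the new ring.

The reactant is `[N-:8]=[N+:4]=[N:5][c:3]1ccc(-c2ccccc2F)c[n:1]1`, a pyridine with two substituents. The azido group is a chain of three nitrogens: N5 is bonded to C3, N4 is the central atom with a formal positive charge, and N8 is the end atom with a formal negative charge. C3 is the ring carbon directly bonded to N1, so the end of the chain and the ring nitrogen can join and a ring closes within one molecule. N1 carries no substituent. Going round the pyridine from N1, a ring carbon bearing hydrogen comes next, and then the carbon that bears the second substituent, a phenyl ring with fluorine on the carbon adjacent to its point of attachment. Two further ring carbons, each bearing hydrogen, separate that carbon from C3.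

The product is `Fc1ccccc1-c1cc[c:3]2[n:5][n:4][n:8][n:1]2c1`. It holds a six-membered ring fused to a five-membered ring of one carbon and four nitrogens, and the drawing carries no formal charges. The atoms of the new ring are C3, N5, N4, N8 and N1, with C3 and N1 as the two fusion atoms. The fluorophenyl group stays on the same carbon of the original pyridine ring, with its fluorine on the same ortho carbon.

For this reaction's class there is a card, counted over 53 reactions that we computed ourselves; as drawn, each is an azide-tetrazole ring closure, and each has a path that joins its two ends; all of them start from a 2-azidopyridine with a group at position 5. A barrier counts from the minimum at the reactant end of the path; all energies are electronic, at ωB97M-V/def2-TZVP//B3LYP-D3(BJ)/def2-SVP in the gas phase. The card's median barrier is 20.2 kcal/mol, and eight of ten of its barriers lie between 19.9 kcal/mol and 20.5 kcal/mol. With each member left out in turn, the median of the others misses its barrier by 0.2 kcal/mol on the mean and comes within two kcal/mol for 100% of them. The card's estimate for this reaction, made without it, comes to 20.2 kcal/mol. The calculation gives a barrier of 20.1 kcal/mol. Against the card's middle eight tenths this barrier lies inside the span. The estimate came out 0.1 kcal/mol too high, a miss about as large as the card's mean error of 0.2 kcal/mol. At the saddle point, for N1-N8 eight of ten of the card's reactions have 1.97 Å to 1.98 Å, the card estimates 1.98 Å, and the calculation gives 1.98 Å. By how far its bonds have changed, this is an early transition state.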